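Let us read the board, `COC(=O)CC(C)(C)[C:8]#[CH:7].C[S:5][OH:1]>>COC(=O)CC(C)(C)[C:8](=[CH2:7])[S@@:5](C)=[O:1]`, from the reacting atoms outward. On the left, C7 is the terminal alkyne carbon and still carries its own hydrogen. Its neighbour C8 is bonded to a quaternary carbon with two methyl groups, and from there a methylene leads on to the methyl ester. The small partner has a methyl group on S5, with O1 also on S5 and H1 on O1.

Now we compare the two sides. C7-H1 forms, C8-S5 forms, and O1-H1 breaks. C7-C8 is drawn triple on the left and double on the right, and S5-O1 goes from single to double. S5 thus ends on the inner alkyne carbon, beside the quaternary centre, and C7 becomes a methylene end.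

The step drawn here, read from left to right, is a syn addition of a sulfenic acid to an alkyne over five centres, giving the vinyl sulfoxide.

That leaves us with some open questions. How high is the saddle point of this step? How many different numbers can we honestly quote for that one saddle point? And where does the step end?

We need a convention before we write any energy on the board: what follows is electronic energy at ωB97M-V/def2-TZVP on geometries from B3LYP-D3(BJ)/def2-SVP in the gas phase, with each barrier counted from the separated molecules, wherever nothing else is named. On that footing, the calculation yields a barrier that comes to 12.8 kcal/mol above the separated molecules, in electronic energy at ωB97M-V/def2-TZVP//B3LYP-D3(BJ)/def2-SVP in the gas phase.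

Every figure from here on belongs to this same saddle point, and we go through the kinds of energy one at a time. Zero-point energy is the vibrational energy that every molecule retains even at absolute zero. Once it is included, we have a barrier that comes to 11.5 kcal/mol above the separated molecules, in electronic energy with zero-point energy at ωB97M-V/def2-TZVP//B3LYP-D3(BJ)/def2-SVP in the gas phase.

Enthalpy comes next on the board, and with it the step has a barrier that comes to 10.7 kcal/mol above the separated molecules, in enthalpy at ωB97M-V/def2-TZVP//B3LYP-D3(BJ)/def2-SVP in the gas phase. Turning to free energy, we write down a barrier that comes to 24.9 kcal/mol above the separated molecules, in free energy (harmonic, 1 atm) at ωB97M-V/def2-TZVP//B3LYP-D3(BJ)/def2-SVP in the gas phase. The treatment of the low modes is the next thing to vary, and it gives a barrier that comes to 25.2 kcal/mol above the separated molecules, in free energy (low modes after Grimme, 1 atm) at ωB97M-V/def2-TZVP//B3LYP-D3(BJ)/def2-SVP in the gas phase.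

That leaves the standard state. Changing it in the harmonic treatment brings us to a barrier that comes to 23.0 kcal/mol above the separated molecules, in free energy (harmonic, 1 M) at ωB97M-V/def2-TZVP//B3LYP-D3(BJ)/def2-SVP in the gas phase. Changing it with the low modes treated as before brings us to a barrier that comes to 23.3 kcal/mol above the separated molecules, in free energy (low modes after Grimme, 1 M) at ωB97M-V/def2-TZVP//B3LYP-D3(BJ)/def2-SVP in the gas phase.

Where does the step lead? It leads to the vinyl sulfoxide on the right of the arrow.

The step has a -14.7 kcal/mol reaction energy between the minima at the two ends of the path, in electronic energy at B3LYP-D3(BJ)/def2-SVP in the gas phase.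

The step shows a -20.5 kcal/mol reaction energy between the minima at the two ends of the path, in electronic energy at ωB97M-V/def2-TZVP//B3LYP-D3(BJ)/def2-SVP in the gas phase.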